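`C[C:3]1(C)C[C:9](N)=[N:1][C:2]1=O`

Let us put the bonds on the board by their labels. C3-C9 forms. C3-C2 breaks. Those are the two changes the drawing demands, and around them sit two nitrogen bonds: C9-N1 drops to a single bond, and C2-N1 rises to a double bond.

Now the structures. We start from `C[C:3]1(C)C[C:9](N)=[N:1][C:2]1=O`, a ring of five atoms. C3 is the quaternary carbon that carries the two methyl groups. On one side it is joined to the carbonyl carbon C2, on the other to a methylene group, and that methylene leads on to C9. C9 bears the amino group and is doubly bonded to N1, and N1 closes the ring back to C2. The product is `C[C:3]1(C)C[C@@:9]1(N)[N:1]=[C:2]=O`. There C3, the methylene carbon and C9 make up a ring of three atoms, C9 still holds its amino group, and N1, C2 and the oxygen hang off C9 as an isocyanate group. So C3 gives up its link to the carbonyl carbon and takes up a link to the amidine carbon, while N1 stays attached to both C9 and C2 throughout. The reacting atoms C3, C2, N1 and C9 form a ring of four atoms at the transition state.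

What do we want to know? How long are the two bonds at C3 at successive places along the path, and what is left of each? Where along the path does the transition state lie? How high is the barrier?

Two conventions for everything that comes next. For the electronic bookkeeping, the charges are IAO charges and the bond orders are of Wiberg's kind, in the IAO basis. For the energetics, energies are given in electronic energy at B3LYP-D3(BJ)/def2-SVP in the gas phase, unless something else is named, and a barrier is counted from the minimum at the reactant end of the path.

We walk from the reactant end and keep our eyes on C3, with its old partner C2 on one side and its new partner C9 on the other. In the calculation, 27% into the stretch of the path in which the bonds change, the electronic energy at B3LYP-D3(BJ)/def2-SVP in the gas phase stands at 53.0 kcal/mol above the minimum at the reactant end of the path; C3-C9 is 2.19 Å long (bond order 0.04), C3-C2 is 1.98 Å long (0.66).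

Next we ask about each of the two bonds on its own scale of progress. For the bond to the carbonyl carbon, C3-C2 reaches half of its change at 45% of the stretch of the path in which the bonds change. For the bond that closes the small ring, C3-C9 reaches half of its change at 68% of that stretch.

Where is the top? As computed, the transition state lies at 64% of that stretch, and judged by how far the bond changes have come, the transition state is late. Is there any pause on the way? On that point, along the path the bonds change in one stage.

The height of the top is the next thing to write down. The path itself shows a 70.9 kcal/mol barrier in electronic energy above the minimum at the reactant end of the path at B3LYP-D3(BJ)/def2-SVP in the gas phase. Beside it we note the single-point refinement on the same geometries, which comes out as a 74.5 kcal/mol barrier in electronic energy above the minimum at the reactant end of the path at ωB97M-V/def2-TZVP//B3LYP-D3(BJ)/def2-SVP in the gas phase.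

Finally we look at the product side, again at the two distances from C3, to see what the three-membered ring and the departing isocyanate carbon look like close to the end of the stretch: 96% into the stretch of the path in which the bonds change, the electronic energy at B3LYP-D3(BJ)/def2-SVP in the gas phase stands at 59.1 kcal/mol above the minimum at the reactant end of the path; C3-C9 is 1.73 Å long (bond order 0.77), C3-C2 is 2.60 Å long (0.01).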